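The reactant end of this path holds two molecules, `FC(F)(F)[N+:9](=[O:2])[O-:6]` and `COC(=O)[CH:4]=[CH2:3]`. N9 carries a trifluoromethyl group and two oxygen atoms, drawn with a double bond to O2 and a single bond to O6; N9 bears a positive formal charge and O6 a negative one. In the other molecule an alkene joins C4, which carries the methyl ester group, to C3, a methylene end. The product is `COC(=O)[C@@H:4]1[O:6][N:9](C(F)(F)F)[O:2][CH2:3]1`, with a ring of five atoms running C3, C4, O6, N9, O2 and back to C3.

The drawings give the changes. Two bonds form, O2-C3 and O6-C4. C3-C4 drops to a single bond, and O2-N9 drops to a single bond. The trifluoromethyl group stays on N9, the ester group stays on C4, and the formal charges on N9 and O6 are gone in the product as drawn. The transition state treated here is exo, with the ester carbonyl group s-cis to the reacting C3-C4 double bond, and its reacting atoms form a ring of five atoms.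

Throughout, by bond order is meant the Wiberg bond order in the IAO basis. Three questions stand open. Where along the path does the transition state lie, how high is it, and do O2-C3 and O6-C4 change together or one after the other? As for the energies, unless something else is named, an energy here is an electronic energy at B3LYP-D3(BJ)/def2-SVP in the gas phase, and a barrier is counted from the complex of the two partners.

The two gaps to watch on the climb are O2-C3 and O6-C4, with the energy read beside them. In the calculation, at 24% of the stretch of the path in which the bonds change the electronic energy at B3LYP-D3(BJ)/def2-SVP in the gas phase is 12.5 kcal/mol above the complex of the two partners, with O2-C3 at 2.25 Å (bond order 0.14), O6-C4 at 2.35 Å (0.11).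

The next thing to locate is the saddle point itself. The transition state comes at 58% of the stretch of the path in which the bonds change, and judged by how far the bond changes have come, the transition state is central.

Its height comes next. The calculation assigns this step a 21.3 kcal/mol barrier in electronic energy above the complex of the two partners at B3LYP-D3(BJ)/def2-SVP in the gas phase. Beside it stands a 25.1 kcal/mol barrier in electronic energy above the complex of the two partners at ωB97M-V/def2-TZVP//B3LYP-D3(BJ)/def2-SVP in the gas phase.

Now the question of sequence, put to each new bond separately. Computed along the path, O2-C3 is half changed at 55% of the stretch of the path in which the bonds change, and O6-C4 is half changed at 61% of that stretch. Along the path the bonds change in one stage.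

The remaining look goes to the product end, where the ring of the product is closing and the same two contacts can be read again. The calculation has it that at 96% of the stretch of the path in which the bonds change the electronic energy at B3LYP-D3(BJ)/def2-SVP in the gas phase is 1.2 kcal/mol above the complex of the two partners, with O2-C3 at 1.50 Å (bond order 0.90), O6-C4 at 1.63 Å (0.83).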